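How high is the barrier for this molecule? I turn to the drawing. `c1n[c:11]([c:1]([cH:7]c1)-[c:10]1[c:2](ncc([cH:5]1)-c1ccc(S(=O)(C)=O)cc1)[NH2:9])[O:3]C` The moving part is C1-C10, and I take the pyridine ring holding C1 as the moving ring. What happens here is the passage of two joined aromatic rings through a common plane. Both rings joined here are six-membered pyridines, and the nitrogen of the moving ring sits beside C11. A further ring, a phenyl ring with a methylsulfonyl group, sits far from the axis and I leave it aside. OrbMol v2 (a neural network potential) supplied both geometries and energies. I now look at the atoms flanking the axis. Next to the axis, C2 bears an amino group, C5 bears a hydrogen, C11 bears a methoxy group and C7 bears a hydrogen. O3 holds a methyl group, and N9 holds H9. In the flat form C11 lines up with C5, and C7 with C2. A second flat form, C11 beside C2, was left out.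

The forecaster reasoned from the drawing alone. It took this flat form as the kinder one, because each real substituent faced a hydrogen, with O3 meeting H5 and N9 meeting H7. It held that the methoxy methyl stayed turned toward the ring nitrogen, leaving only the compact side of O3 pointed at H5, a mild and faintly attractive contact. It judged the amino group against H7 the harder contact, though that group could tilt and pyramidalise while the inter-ring bond bent outward and the angles opened. It pictured a strongly twisted minimum, with H9 leaning toward O3 or the π face of the other ring, and it saw that weak attraction lost on flattening. Weighing all this, it settled on a modest barrier.

Now I open the calculation and read the energies first. Barriers start from the starting minimum, in gas-phase electronic energy, where nothing else is named. I find a climb of 11.2 kcal/mol in electronic energy to the saddle point, alongside a barrier of 12.6 kcal/mol in free energy at 298 K, low modes treated after Grimme. The path started from a single initial conformer. Next I compare the two ends of the path, which are drawn alike. The end minus the start comes to 0.2 kcal/mol in electronic energy, and the two count as level. In free energy at 298 K the end lies at 0.2 kcal/mol against the start.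

I move on to the geometry along the path. The angle between the two ring planes reads 10° in the transition state, against about 60° in the first minimum and about 60° in the second minimum. The dihedral angle C11-C1-C10-C2 is 168° in the transition state. Now I check the contacts at each side of the axis, one at a time. Where C11 passes C5, O3···H5 closes to 2.00 Å in the transition structure. Where C7 passes C2, H7···H9 closes to 1.81 Å at the saddle point. I look at the axis itself as well. C1-C10 passes from 1.48 Å in the first minimum to 1.50 Å at the transition state and to 1.48 Å in the second minimum. The group joined through C2-N9 turns as well. The potential was built to copy ωB97M-V/def2-TZVPD.

Now I set the forecast beside these numbers, one verdict at a time. On the barrier in electronic energy the forecaster gave 5.0 kcal/mol, which is 6.2 kcal/mol too low. On the twist at the start the forecaster said 54°, which is about 6° too narrow.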